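`C[CH:5](C)[C:9](C)(C)[Se@:2](C)=[O:1]`

Which of the bonds H5-O1, H5-C5 and C9-Se2 are made and which are broken in `C[CH:5](C)[C:9](C)(C)[Se@:2](C)=[O:1]>>C[C:5](C)=[C:9](C)C.C[Se:2][OH:1]`?

The step drawn here, read from left to right, is a selenoxide syn elimination.

The reactant `C[CH:5](C)[C:9](C)(C)[Se@:2](C)=[O:1]` is a selenoxide: Se2 carries a doubly bonded O1, a methyl group and C9, and its configuration is drawn. C9 bears two methyl groups and is joined to C5, which bears two methyl groups and H5. H5 passes from C5 to O1: H5-O1 forms and H5-C5 breaks. In the same step C9-Se2 breaks and C5-C9 rises to a double bond. Two molecules result. One is the alkene `C[C:5](C)=[C:9](C)C`, with two methyl groups on each end of its double bond. The other is `C[Se:2][OH:1]`, where Se2 carries a methyl group and a singly bonded O1, and O1 carries the former H5.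

The zero of every barrier is the reactant at its lowest located minimum; no structure was relaxed in a solvent model: each such model acts on the gas-phase geometries as they are; barriers are told in electronic energy, at B3LYP-D3(BJ)/def2-SVP. For this step the calculation gives a barrier of 19.2 kcal/mol in a conductor-like polarizable continuum model of acetonitrile and of 18.8 kcal/mol in the SMD (solvation model based on density) continuum model of acetonitrile: a change of -0.4 kcal/mol. Across the 148 steps counted in this class, this change of model moves the barrier by -0.4 kcal/mol in the median; -0.7 kcal/mol to -0.1 kcal/mol covers eight of ten steps; this step, itself counted, lies within that span. If a further step of this class is in question, its barrier in the conductor-like model of acetonitrile less 0.4 kcal/mol stands for the one in the SMD model of acetonitrile, plus or minus 0.3 kcal/mol, the farthest that the span runs from its median; no error of a continuum model is in that margin, only the spread of the shift; with 0.3 kcal/mol of margin on 0.4 kcal/mol, eight cases of ten share the sign of the shift, while its size runs from -0.7 kcal/mol to -0.1 kcal/mol: which way is settled, how far is not. Put to this step, the rule gives 19.2 kcal/mol less 0.4 kcal/mol, or 18.8 kcal/mol: to the tenth the barrier computed in the SMD model of acetonitrile; without the 0.4 kcal/mol of the rule the gap is 0.4 kcal/mol. On the same geometries the more reliable ωB97M-V/def2-TZVP puts this step's gas-phase barrier 9.3 kcal/mol higher than B3LYP-D3(BJ)/def2-SVP does.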